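In the reaction as drawn, `CO[c:2]1o[cH:1][cH:3][cH:4]1.N#C[C:7]#[C:9]C#N>>CO[C@:2]12O[C@H:1]([CH:3]=[CH:4]1)[C:9](C#N)=[C:7]2C#N`, a methoxy group sits on C2 and a cyano group on each of C7 and C9. As drawn, from left to right, this step is a Diels-Alder reaction with an alkyne as the dienophile.

The diene is a methoxyfuran, a five-membered ring of one oxygen and four carbons, which run C2, C4, C3, C1 from one side of the ring oxygen round to the other. As drawn, the ring has its double bonds at C2-C4 and C3-C1. C2 is bonded to the ring oxygen and also carries the oxygen of the methoxy group, so this reacting carbon bears two oxygens and no hydrogen. C1, on the other side of the ring oxygen, bears a hydrogen, as do C3 and C4. The dienophile is an alkyne with its triple bond at C7-C9. Neither alkyne carbon bears a hydrogen; each has its cyano group as its one substituent.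

Two bonds form in this step: C2-C7 forms at the methoxy-bearing end of the diene, and C1-C9 forms at the hydrogen-bearing end. No bond breaks. C2-C4 and C3-C1 each drop to a single bond, C4-C3 rises to a double bond, and C7-C9 is a double bond in the product. At the saddle point the reacting atoms form a ring of six atoms.

The product holds a new six-membered carbon ring, bridged across C1 and C2 by the former ring oxygen.

Counted from the separated molecules: electronic energies, gas phase, geometries from B3LYP-D3(BJ)/def2-SVP throughout. From B3LYP/def2-SVP to B3LYP-D3(BJ)/def2-SVP this step's barrier goes from 15.5 kcal/mol to 7.3 kcal/mol: by -8.2 kcal/mol. For that change the class's median is -8.5 kcal/mol over 78 steps computed alike; eight of ten lie between -9.8 kcal/mol and -7.3 kcal/mol; this step lies inside that span. What to allow for on a next step of this class computed alike: 1.3 kcal/mol around the barrier at B3LYP/def2-SVP with the class's median added, as in eight of ten or more of these steps. This step's own sum, 7.0 kcal/mol, misses its barrier at B3LYP-D3(BJ)/def2-SVP by 0.3 kcal/mol: within the allowance; with nothing added the two barriers lie 8.2 kcal/mol apart; this step is itself among the 78 steps counted.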